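Start with what is on the page. The ethyl member runs as `CC[C:3](=O)[O:2]/[CH:4]=[N:1]/C>>CC[C:3](=O)[N:1](C)[CH:4]=[O:2]`. C3 is the acyl carbon: it carries a carbonyl oxygen, the ethyl group and O2. O2 links C3 to C4, a carbon with one hydrogen, and C4 is double bonded to N1, which bears a methyl group. The hydrogen member runs as `C/[N:1]=[CH:4]/[O:2][CH:3]=O>>C[N:1]([CH:4]=[O:2])[CH:3]=O`, with a hydrogen on C3 where the ethyl group stood and every other atom unchanged.

The varied group sits directly on C3, and C3 is an atom that gains one bond and loses another. N1-C3 forms and O2-C3 breaks, while C4-O2 rises to a double bond and C4-N1 drops to a single bond. As drawn, the acyl group walks from O2 to N1.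

The forecaster reasoned that an ethyl group would push electron density into C3 and make it less willing to accept N1. It also expected the ethyl group to stand in the way of N1 as it arrives. A hydrogen on C3 should do neither of these things. The forecaster concluded that the hydrogen member would have the lower barrier, and it guessed a figure for the gap.

The level is ωB97M-V/def2-TZVP//B3LYP-D3(BJ)/def2-SVP in the gas phase and the energies are given in electronic energy, unless something else is named; a barrier is counted from the reactant at its lowest located minimum. The blind forecast that the hydrogen member would have the lower barrier does not hold: the barrier in electronic energy above the reactant at its lowest located minimum at ωB97M-V/def2-TZVP//B3LYP-D3(BJ)/def2-SVP in the gas phase for the ethyl member, 21.7 kcal/mol, is lower than that for the hydrogen member, 23.8 kcal/mol. On the size of the gap, the blind forecast of 3.0 kcal/mol for the gap by which the hydrogen member would lie below the other, both barriers taken in electronic energy above the reactant at its lowest located minimum at ωB97M-V/def2-TZVP//B3LYP-D3(BJ)/def2-SVP in the gas phase, came out 5.1 kcal/mol too large. With the ethyl group on C3 in place of the hydrogen, the barrier in electronic energy above the reactant at its lowest located minimum at ωB97M-V/def2-TZVP//B3LYP-D3(BJ)/def2-SVP in the gas phase of the ethyl member lies 2.1 kcal/mol below that of the hydrogen member. For a second figure on the same pair, the barrier in electronic energy above the reactant at its lowest located minimum at B3LYP-D3(BJ)/def2-SVP in the gas phase for the hydrogen member, 22.8 kcal/mol, is higher than that for the ethyl member, 19.8 kcal/mol.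

Now the transition states, one bond at a time. The group stands on C3. The new bond to that carbon comes from N1. N1-C3 at the transition state of the ethyl member, 1.94 Å, is longer than that bond at the transition state of the hydrogen member, 1.86 Å. The other bond at C3 is O2-C3, the one that breaks. O2-C3 at the transition state of the ethyl member, 1.80 Å, is longer than that bond at the transition state of the hydrogen member, 1.74 Å.

How far has each bond come at the transition state? The bond orders are of Wiberg's kind, in the IAO basis, at B3LYP-D3(BJ)/def2-SVP. The two members are about the same in the share of its change in bond order that N1-C3 has made and the share of its change in bond order that O2-C3 has made, all at the transition state. The transition state is central in both members.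

Past the transition state the ethyl member ends as `CC[C:3](=O)[N:1](C)[CH:4]=[O:2]` and the hydrogen member as `C[N:1]([CH:4]=[O:2])[CH:3]=O`, with N1 now bonded to C3, C4 and its methyl group. The reaction energy in electronic energy between the separate, relaxed molecules of the two sides at ωB97M-V/def2-TZVP//B3LYP-D3(BJ)/def2-SVP in the gas phase for the hydrogen member, -20.7 kcal/mol, is lower than that for the ethyl member, -19.2 kcal/mol.

And the O2-C3 distance at the transition state, does it go along with the barrier?

In this pair the lower barrier in electronic energy above the reactant at its lowest located minimum at ωB97M-V/def2-TZVP//B3LYP-D3(BJ)/def2-SVP in the gas phase goes with the longer O2-C3 distance at the transition state.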